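For the step `COC(=O)[CH2:7][B-:6](OC)(OC)[O:9][OH:3]>>COC(=O)[CH2:7][O:9][B-:6](OC)(OC)[OH:3]`, how close does a forecast from the structures alone come to the calculation?

Start with what the forecaster had: the structures you see, the bonds that change, the level and the medium. It had no number of the calculation. Now read the left side with the same eyes. C7 is a methylene carbon next to the ester group. B6 bears C7, two methoxy groups and O9, so it has four ligands and carries the formal negative charge. O9 is bonded to O3, and O3 carries the hydrogen. On the right side, C7 is bonded to O9 and B6 is bonded to O3. C7-O9 and B6-O3 form, while C7-B6 and O9-O3 break.

The step drawn here, read from left to right, is a 1,2-shift of a carbon group from boron to oxygen in the hydroperoxide adduct of a boronic ester or a borane, the kind of step met in its oxidation.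

The forecaster reasoned that the step would trade a weak peroxide bond and a polar carbon-boron bond for a strong carbon-oxygen bond and a strong boron-oxygen bond. It expected all four changes to be coupled in one concerted motion. The forecaster pictured the migration as an intramolecular nucleophilic attack of the carbon-boron bond on O9, with O3 displaced. It thought the ester carbonyl would withdraw electron density from C7 and make it a poorer migrating group than a plain alkyl. That should raise the barrier somewhat, and the two methoxy ligands should help the migration slightly. Those two effects should fix its figure for the barrier. The forecaster reasoned that C7 would need a partial bond to O9 before the peroxide bond let go. It expected C7-O9 to be well on its way to forming at the transition state, and it expected O9-O3 to be substantially but not fully broken. The forecaster argued that the large driving force should pull the saddle toward the reactant side. It concluded all the same that the transition state would be central.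

Now leave the forecast and go to the calculation. The level is ωB97M-V/def2-TZVP//B3LYP-D3(BJ)/ma-def2-SVP (with p functions on hydrogen) in a conductor-like polarizable continuum model of water and the energies are given in electronic energy, unless something else is named; a barrier is counted from the minimum at the reactant end of the path; the geometries were optimised in that medium too.

Take the height of the step. The calculation gives a barrier in electronic energy above the minimum at the reactant end of the path at ωB97M-V/def2-TZVP//B3LYP-D3(BJ)/ma-def2-SVP (with p functions on hydrogen) in a conductor-like polarizable continuum model of water that comes to 32.4 kcal/mol. The blind forecast of 20.0 kcal/mol for the barrier in electronic energy above the minimum at the reactant end of the path at ωB97M-V/def2-TZVP//B3LYP-D3(BJ)/ma-def2-SVP (with p functions on hydrogen) in a conductor-like polarizable continuum model of water came out 12.4 kcal/mol too low.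

Next comes a reaction energy in electronic energy between the minima at the two ends of the path at ωB97M-V/def2-TZVP//B3LYP-D3(BJ)/ma-def2-SVP (with p functions on hydrogen) in a conductor-like polarizable continuum model of water that comes to -75.0 kcal/mol.

Now stand at the saddle point itself, which has a single imaginary frequency of 472i cm-1. The path runs in two stages through a single transition state, with no minimum between them.

Look at the new carbon-oxygen bond. The optimised structures have C7-O9 at 1.39 Å at the product end of the path and C7-O9 at 2.18 Å at the transition state. The forecast of 2.00 Å for C7-O9 came out 0.18 Å too short.

Then the peroxide link. The computed path has O9-O3 at 1.46 Å at the reactant end of the path and O9-O3 at 1.83 Å at the transition state. The forecast of 1.85 Å for O9-O3 came out 0.02 Å too long, which counts as a hit.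

Of the other two bonds, the saddle point has C7-B6 at 2.15 Å and B6-O3 at 2.52 Å.

Lengths give the frame, and the motion across the saddle gives the next view. Of the stretching of the four forming and breaking bonds in the imaginary mode, O9-O3 makes up 58%, and of the stretching of the four forming and breaking bonds in the imaginary mode, C7-O9 makes up 25%.

Now we need a measure of electrons. By bond order is meant the Wiberg bond order in the IAO basis, by charge the IAO charge, at B3LYP-D3(BJ)/ma-def2-SVP (with p functions on hydrogen). Watch the oxygen that is leaving its partner: the calculation places -0.45 e on O3 at the reactant end of the path and -0.70 e on O3 at the transition state.

Turn to the bonds themselves. The bond order of O9-O3 at the transition state, 0.55, is larger than that of C7-B6, 0.28, and the bond order of B6-O3 at the transition state, 0.04, is smaller than that of C7-O9, 0.27.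

Each bond can also be put on its own scale, from one end of the path to the other. C7-B6 has made 65% of its change in bond order at the transition state, and C7-O9 has made 26% of its change in bond order. O9-O3 has made 45% of its change in bond order, and B6-O3 has made 3% of its change in bond order. Along the path C7-B6 changes before C7-O9. The four forming and breaking bonds have made 35% of their change in bond order on average at the transition state.

The blind forecast that the transition state would be central does not hold: the transition state is early.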